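Let's start with what the forecaster could see, and what it could not. It had the structures, the bonds that change, the level, the medium and the question. It had no energy, no distance and no charge from the calculation. You are in the same seat, so here is the drawing: `Cl[C:8]#[N+:5][N-:2]c1ccccc1.COC[CH:1]=[CH2:6]>>COC[C@@H:1]1[C:8](Cl)=[N:5][N:2](c2ccccc2)[CH2:6]1`.

As drawn, from left to right, this step is a 1,3-dipolar cycloaddition of a nitrile imine to an alkene.

Partner A is `Cl[C:8]#[N+:5][N-:2]c1ccccc1`, which bears N2, N5 and C8, and partner B is `[CH2:6]=[CH:1]COC`, which bears C1 and C6. Read the drawing with me. In partner A, chlorine sits on C8, C8 is triple-bonded to N5, N5 carries the formal plus, and N2 carries the formal minus and the phenyl ring. In partner B, C1 bears the methoxymethyl group and C6 is the terminal methylene. Two bonds form, C8-C1 and N2-C6, while C1-C6 drops to a single bond and C8-N5 drops to a double bond. The product is a five-membered ring with chlorine on one carbon and phenyl on one nitrogen.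

What can you reason from this alone? The forecaster reasoned that C8 is the electrophilic end of the dipole and that its chlorine adds to that character. It reasoned, probably mistakenly, that C1 is the more nucleophilic alkene carbon, which in an alkene like this is usually the terminal one, C6. The forecaster expected the two ends of the dipole to differ strongly. It expected C8-C1 to be the shorter forming distance at the transition state and N2-C6 the longer one. What about the height of the barrier? The forecaster judged the dipole to be highly reactive. It thought that the plain terminal alkene would neither activate nor hinder the approach. The forecaster reasoned that turning two pi bonds into two sigma bonds should release a great deal of energy. It guessed a figure for the barrier from all of this. It concluded that the transition state should resemble the reactants and come early.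

So what does the calculation say? Begin with the shape of the path: the path runs in one stage. Energies come next, and you need their convention: unless something else is named, barriers are counted from the separated molecules and given in electronic energy, in the gas phase, at ωB97M-V/def2-TZVP//B3LYP-D3(BJ)/def2-SVP.

How high is the climb? The calculation arrives at a 2.9 kcal/mol barrier at ωB97M-V/def2-TZVP//B3LYP-D3(BJ)/def2-SVP in the gas phase, in electronic energy, above the separated molecules. The blind forecast of 11.0 kcal/mol for the barrier in electronic energy above the separated molecules at ωB97M-V/def2-TZVP//B3LYP-D3(BJ)/def2-SVP in the gas phase came out 8.1 kcal/mol too high.

How is that barrier made up? Pull the transition state apart into its two partners and compare what each one pays for its new shape. The electronic distortion energy of partner A at B3LYP-D3(BJ)/def2-SVP in the gas phase, 6.9 kcal/mol, is larger than that of partner B, 3.1 kcal/mol. Against those costs stands an electronic interaction energy of -10.9 kcal/mol between the two distorted partners at the transition state at B3LYP-D3(BJ)/def2-SVP in the gas phase. And across the whole step, from one side of the arrow to the other? There you have a reaction energy of -76.7 kcal/mol at ωB97M-V/def2-TZVP//B3LYP-D3(BJ)/def2-SVP in the gas phase, in electronic energy, between the separate, relaxed molecules of the two sides.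

Turn now to the geometry, one forming bond at a time. The optimised saddle point has a C8-C1 distance of 2.40 Å at the transition state. The forecast of 2.22 Å for C8-C1 came out 0.18 Å too short.

On the other side of the ring being made, the same structure has an N2-C6 distance of 2.51 Å. The forecast of 2.48 Å for N2-C6 came out 0.03 Å too short, which counts as a hit.

Where do these two bonds end up? The path closes with a C8-C1 distance of 1.52 Å at the product end of the path and an N2-C6 distance of 1.47 Å.

Distances are one measure, and electrons give you another: the bond orders are of Wiberg's kind, in the IAO basis and the charges are IAO charges, at B3LYP-D3(BJ)/def2-SVP. How much charge has passed between the partners at the saddle point? You can read a net charge of -0.01 e on partner A at the transition state and a net charge of 0.01 e on partner B at the transition state.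

Next, the electrons in the bonds themselves. The bond order of C8-C1 at the transition state, 0.19, and that of N2-C6, 0.16, are about the same. Two bonds of the reactants belong in the same view, and the structure has C1-C6 with a bond order of 1.74 at the transition state and N5-N2 with a bond order of 1.41.

How far has the new bonding come, then? C8-C1 has made 19% of its change in bond order, and N2-C6 has made 17% of its change in bond order. Put as one figure, the two forming bonds have made 18% of their change in bond order on average. The blind forecast that the transition state would be early holds: this is an early transition state.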